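Which bonds have to be made and broken in `COC(=O)C[C:9]1=[CH:2][C@@H:4]2O[C@H:7]1[CH:1]=[CH:3]2>>COC(=O)C[c:9]1[cH:2][cH:4]o[cH:7]1.[CH:3]#[CH:1]`?

The step drawn here, read from left to right, is a retro-Diels-Alder loss of an alkyne from a 7-oxanorbornadiene to a furan.

Two bonds break, C4-C3 and C7-C1, and no new bond joins two atoms that were apart in the reactant. The remaining changes lie in bonds that are already there. With the furan drawn in alternating bonds, C4-C2 and C9-C7, each single in the reactant, rises to a double bond. C2-C9 drops to a single bond, and C1-C3, a double bond in the reactant, becomes a triple bond.

Now take the reactant atom by atom. C4 and C7 are the bridgeheads of a bicyclic skeleton, and each carries one hydrogen. Three bridges link them: a single oxygen atom, the pair C2 and C9 joined by a double bond, and the pair C3 and C1 joined by a double bond. The oxygen bridge and either carbon bridge close a five-membered ring with C4 and C7, while the two carbon bridges close a six-membered ring. C1, C2 and C3 each bear one hydrogen. C9 bears no hydrogen; it carries the side chain, a methylene attached to a methyl ester group. No bond of that side chain changes in this step.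

The bonds that break are the two tying the pair C1 and C3 to the bridgeheads. What is new is the furan ring of the oxygen, C4, C2, C9 and C7, and beside it a separate acetylene made of C1 and C3, each with its one hydrogen.

Gas phase, electronic energies, barriers from the reactant at its lowest located minimum; the geometries come from B3LYP-D3(BJ)/def2-SVP.

Between B3LYP/def2-SVP and B3LYP-D3(BJ)/def2-SVP this step's barrier moves by -1.7 kcal/mol: from 38.0 kcal/mol to 36.3 kcal/mol.

Over 193 steps of the class, computed alike, that change has a median of 0.0 kcal/mol; its middle eight tenths run from -0.5 kcal/mol to +0.7 kcal/mol: this step lies under the lower end of that span.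

A small median move, 0.0 kcal/mol: what counts on a next step of this class computed alike is the allowance, 0.7 kcal/mol around the barrier at B3LYP/def2-SVP with the median added: it held in eight of ten or more of these steps.

This step's own sum, 38.0 kcal/mol, misses its barrier at B3LYP-D3(BJ)/def2-SVP by 1.7 kcal/mol: more than the allowance; without the median added the miss is 1.7 kcal/mol; this step is one of the 193 steps counted.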